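The bonds to be made and broken stand in the labelled reaction `C[Si](C)(C)[C@@:3]1(C)[CH2:9][C:5](=O)[CH2:4]1>>C[Si](C)(C)[C:3](C)=[CH2:4].O=[C:5]=[CH2:9]`. C9-C3 and C4-C5 break, and the drawing shows no new link between atoms that were apart. C3-C4 rises to a double bond, and C9-C5 rises to a double bond. The reactant `C[C:3]1([Si](C)(C)C)[CH2:9][C:5](=O)[CH2:4]1` has a four-membered ring of C3, C9, C5 and C4. C3 carries a methyl group and a trimethylsilyl group, C5 is the carbonyl carbon, and the methylene carbons C9 and C4 each link C3 to C5. The two breaking bonds lie opposite each other in the ring, so the ring falls into two fragments. One holds C3 and C4 and becomes `C=C(C)[Si](C)(C)C`; the other holds C5 and C9 and becomes `[CH2:9]=[C:5]=O`, with the oxygen still on C5. The step drawn here, read from left to right, is a [2+2] cycloreversion of a cyclobutanone to a ketene and an alkene.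

How high is the barrier to this step, what is the reaction energy, and how far do these numbers differ from level to level? The saddle point and the minima on both sides were optimised at B3LYP-D3(BJ)/def2-SVP, the geometry's own level. Every other level met here is a single point on those geometries. Read every energy as electronic energy at B3LYP-D3(BJ)/def2-SVP in the gas phase unless the sentence names something else, and every barrier as measured from the reactant at its lowest located minimum. The calculation finds a 43.0 kcal/mol barrier at B3LYP-D3(BJ)/def2-SVP in the gas phase, in electronic energy, above the reactant at its lowest located minimum for this step. For the overall change, the computed value is a 25.6 kcal/mol reaction energy at B3LYP-D3(BJ)/def2-SVP in the gas phase, in electronic energy, between the separate, relaxed molecules of the two sides.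

The basis set stays in place for the next level. What does that level give? On those geometries, the step has a 43.8 kcal/mol barrier at B3LYP/def2-SVP//B3LYP-D3(BJ)/def2-SVP in the gas phase, in electronic energy, above the reactant at its lowest located minimum. The overall change comes out as an 18.4 kcal/mol reaction energy at B3LYP/def2-SVP//B3LYP-D3(BJ)/def2-SVP in the gas phase, in electronic energy, between the separate, relaxed molecules of the two sides. Going from B3LYP-D3(BJ)/def2-SVP to B3LYP/def2-SVP//B3LYP-D3(BJ)/def2-SVP, in electronic energy in the gas phase, moves the barrier, counted from the reactant at its lowest located minimum, by 0.8 kcal/mol, which counts as about the same.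

One basis set then replaces another for the last level to ask about. What do the two numbers come to there? On the same geometries, the step has a 42.7 kcal/mol barrier at B3LYP-D3(BJ)/6-31G(d)//B3LYP-D3(BJ)/def2-SVP in the gas phase, in electronic energy, above the reactant at its lowest located minimum. Beside it stands a 26.2 kcal/mol reaction energy at B3LYP-D3(BJ)/6-31G(d)//B3LYP-D3(BJ)/def2-SVP in the gas phase, in electronic energy, between the separate, relaxed molecules of the two sides. Going from B3LYP-D3(BJ)/def2-SVP to B3LYP-D3(BJ)/6-31G(d)//B3LYP-D3(BJ)/def2-SVP, in electronic energy in the gas phase, moves the barrier, counted from the reactant at its lowest located minimum, by 0.3 kcal/mol, which counts as about the same.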